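What can be read off the drawing before anything is computed? The acetyl member runs as `CC(=O)/[CH:1]=[CH:6]/[CH:3]=[CH2:9].FC(F)[CH:2]=[O:7]>>CC(=O)[C@H:1]1[CH:6]=[CH:3][CH2:9][C@H:2](C(F)F)[O:7]1`. The methoxymethyl member starts from `COC/[CH:1]=[CH:6]/[CH:3]=[CH2:9]` and the same aldehyde, `[O:7]=[CH:2]C(F)F`. In each, C9-C2 and C1-O7 form, C2-O7 drops to a single bond, as do C1-C6 and C3-C9, and C3-C6 rises to a double bond. The one group that differs stands on C1, an atom that gains a bond: acetyl in one member, methoxymethyl in the other. C9 is a methylene end, and C2 bears the difluoromethyl group in both. What has to be known is whether a group on that atom alters the barrier at all.

The forecaster reasoned that the electron-poor aldehyde would draw electrons from the diene. It expected a richer diene to give a lower barrier. It thought the acetyl group would pull density out of the diene and leave C9 a weaker nucleophile toward C2. It thought that conjugation with the acetyl group would also be partly lost on the way to the transition state. The forecaster judged that the methoxymethyl group would behave as a weakly donating alkyl group. The forecaster expected the methoxymethyl diene to have the lower barrier, and it guessed a size for the gap.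

Energies are given in electronic energy at ωB97M-V/def2-TZVP//B3LYP-D3(BJ)/def2-SVP in the gas phase and a barrier is counted from the separated molecules, unless something else is named. The blind forecast that the methoxymethyl member would have the lower barrier holds: the barrier in electronic energy above the separated molecules at ωB97M-V/def2-TZVP//B3LYP-D3(BJ)/def2-SVP in the gas phase for the acetyl member, 20.0 kcal/mol, is higher than that for the methoxymethyl member, 15.4 kcal/mol. Concerning the size of the gap, the blind forecast of 4.0 kcal/mol for the gap by which the methoxymethyl member would lie below the other, both barriers taken in electronic energy above the separated molecules at ωB97M-V/def2-TZVP//B3LYP-D3(BJ)/def2-SVP in the gas phase, came out 0.6 kcal/mol too small, which counts as a hit. What does the change on C1 do to the barrier? The barrier in electronic energy above the separated molecules at ωB97M-V/def2-TZVP//B3LYP-D3(BJ)/def2-SVP in the gas phase of the methoxymethyl member lies 4.6 kcal/mol below that of the acetyl member.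

What does each transition state look like? In each member the reacting atoms form a ring of six atoms and the shape is exo; the acetyl member also has its acetyl carbonyl turned s-cis to the C1-C6 double bond. Bond orders are Wiberg bond orders in the IAO basis, at B3LYP-D3(BJ)/def2-SVP. The bond to ask about is C1-O7, on the atom that carries the changed group, and then C9-C2. How do these two stand in each member? At the transition state of the acetyl member, C1-O7 is less advanced than C9-C2, and C9-C2 is further along than C1-O7 at the transition state of the methoxymethyl member. Has the changed group moved either bond's progress, or the evenness of the two? The two members are about the same in the mean share of their change in bond order that the two forming bonds have made, the share of its change in bond order that C9-C2 has made, the share of its change in bond order that C1-O7 has made and the synchronicity, all at the transition state. Where on the path do these saddle points stand? The transition state is early in both members.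

And where does the step end? The reaction energy in electronic energy between the separate, relaxed molecules of the two sides at ωB97M-V/def2-TZVP//B3LYP-D3(BJ)/def2-SVP in the gas phase for the methoxymethyl member, -35.2 kcal/mol, is lower than that for the acetyl member, -31.7 kcal/mol. How far do the barriers hang on the level of theory? The barrier in electronic energy above the separated molecules at B3LYP-D3(BJ)/def2-SVP in the gas phase for the methoxymethyl member, 8.0 kcal/mol, is lower than that for the acetyl member, 13.3 kcal/mol.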